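`[RhH2+:8]<-1<-2(<-[P:1](C)(CCC[P:7]1(C)C)C)(<-[CH:5]([C@H]1OC(=[O:2])N[C@@H]1c1ccc(cc1)OC)=[CH2:4]2)<-[OH:3]C`

Next to Rh8 sit the phosphorus atoms P1 and P7, the oxygen that carries H3, the hydrides, H8 among them, and the alkene carbons C5 and C4. C5 also carries a five-membered ring with O2 as its carbonyl oxygen, and that ring holds a methoxyphenyl group. Here is the step, from start to end: `[RhH2+:8]<-1<-2(<-[P:1](C)(CCC[P:7]1(C)C)C)(<-[CH:5]([C@H]1OC(=[O:2])N[C@@H]1c1ccc(cc1)OC)=[CH2:4]2)<-[OH:3]C>>[RhH+:8]<-1(<-[P:7](C)(C)CCC[P:1]1(C)C)([C@H:5]([CH3:4])[C@@H]1[C@@H](c2ccc(cc2)OC)NC(=[O:2])O1)<-[OH:3]C`

The ligands on Rh8 at the start include bis(dimethylphosphino)propane and methanol. Arrows in the drawing mark atoms through which ligands lend electrons to the metal, and arrows from neighbouring carbons stand together for one side-on hold. A neural network potential named OrbMol v2 yielded the energies and coordinates. The whole holds one positive charge overall, and the counterion was left out. The step is a hydride shift from a cationic rhodium dihydride to the end carbon of a bound alkene. The alkene starts lined up with the bond from Rh8 to H8, so no turn is in the barrier.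

The forecaster, given the drawing, the type of step and a note on the start and no number, took the metal for a cationic centre with fairly electrophilic hydrides, and it looked for little reorganisation and a low barrier. It reasoned that the electron-rich diphosphine with its short bite kept the metal basic enough to make H8 mobile, with little crowding from the methyl groups. It sent H8 to C4 and left the metal on C5, building a secondary alkyl whose heterocycle cost some steric strain. It thought the ring oxygen beside C5 strengthened the metal-carbon bond a little and loosened the alkene's side-on hold. It kept the methanol on the metal and let H3 hold a hydrogen bond to O2 with little change across the step. It took the product for an alkyl hydride with an open site that a carbon-hydrogen bond on C4 might partly fill, and it judged the trade of bonds moderately downhill. A low barrier pointed it to a fairly early saddle, with Rh8-H8 stretched only a little.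

Now the calculation. OrbMol v2 was fitted to ωB97M-V/def2-TZVPD; a small network trained at this level on like steps corrected its electronic energies. Zero-point energy is left out of the electronic energies, while a hydrogen moves in this step. Barriers count from the starting minimum, in gas-phase electronic energy. The run gives a climb of 2.1 kcal/mol to the saddle point. A single starting conformer stands behind the barrier. On the barrier the forecaster offered 6.0 kcal/mol, which is 3.9 kcal/mol too high. The end lies 4.6 kcal/mol below the start. That leaves 6.7 kcal/mol for the reverse step. On end minus start the forecaster gave -9.0 kcal/mol, which is 4.4 kcal/mol too low. In one direction, forward or back, the barrier lies near the method's error.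

On to the geometry. C4-H8 forms, and Rh8-H8 and Rh8-C4 pass into an agostic contact. At the transition state Rh8-H8 is 1.61 Å; it is 1.57 Å in the reactant form and 1.87 Å in the product form. The guess for Rh8-H8 in the transition state, 1.67 Å, was 0.06 Å too long. Rh8-C4 is 2.24 Å in the reactant form, 2.23 Å at the transition state and 2.34 Å in the product form. C5-C4 goes from 1.38 Å in the reactant form to 1.42 Å at the transition state and to 1.50 Å in the product form. Rh8-C5 runs from 2.18 Å at the saddle point to 2.08 Å in the product form. The angle C5-Rh8-H8 reads about 85° at the saddle, against about 100° in the reactant form and 69° in the product form. Rh8-P1 comes to 2.32 Å at the saddle point, against 2.37 Å in the reactant form and 2.22 Å in the product form. In the reactant form Rh8-P7 is 2.27 Å, at the transition state 2.30 Å, in the product form 2.35 Å. C4-H8 is 1.18 Å in the product form. The saddle-point length of C4-H8 is left out, as the method fixes it less well. At the end H8 and C4 are held by Rh8 in an agostic contact, which the drawing omits. H3···O2 stays at 1.9 Å throughout. Forms with the ligands rearranged were not computed.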